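`CNC(=O)[C@H:4]1[CH:9]=[CH:3][CH:2]=[CH:1]1`

Start at C4, the ring carbon that carries the methylamide group through its carbonyl carbon and also carries H4. Its two ring neighbours are C9 and C1, and each of these holds one hydrogen and sits in a double bond. C9 is double-bonded to C3, C1 is double-bonded to C2, and C3 and C2 are joined by a single bond. The ring has five atoms, all carbon, and the methylamide group is its only substituent. Here is the step as drawn: `CNC(=O)[C@H:4]1[CH:9]=[CH:3][CH:2]=[CH:1]1>>CNC(=O)[C:4]1=[CH:9][CH:3]=[CH:2][CH2:1]1`.

Compare the two sides atom by atom. On the right, C1 holds two hydrogens, while C4 holds no hydrogen and keeps the methylamide group. So H4 has gone from C4 to its ring neighbour C1. That makes one bond formed and one broken: H4-C1 forms and H4-C4 breaks. The double bonds have to move with it. C4 sits in no double bond on the left, and on the right C4-C9 rises to a double bond. C3-C2 rises to a double bond as well, C9-C3 drops to a single bond and C2-C1 drops to a single bond. The saturated ring position has therefore passed from C4 to C1. The carbonyl carbon of the amide now stands directly on a carbon of a double bond. No bond inside the methylamide group forms or breaks, and the ring stays whole. For anyone who has to handle this compound, the question is how high the barrier to that hop stands.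

No structure was relaxed in a solvent: each number there rests on single points at the gas-phase geometries and is set against the gas phase; energies are electronic, at B3LYP-D3(BJ)/def2-SVP, the barrier counted from the minimum at the reactant end of the path; 0.5 kcal/mol or less counts as about the same.

For this shift of H4 the calculation finds a barrier of 22.9 kcal/mol in the gas phase.

With the conductor-like model, acetonitrile lowers the barrier by 0.7 kcal/mol; toluene lowers it by 0.4 kcal/mol: the second counts as about the same as in the gas phase.

With SMD, acetonitrile lowers the barrier by 1.2 kcal/mol; toluene lowers it by 0.6 kcal/mol.

For each solvent the two continuum models, the conductor-like one and SMD, give barriers within 0.5 kcal/mol of each other.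

Charges are IAO charges.

The named atoms are H4 and the ring carbons C4, C9, C3, C2 and C1: H4-C1 forms, H4-C4 breaks, C4-C9 rises to a double bond, C3-C2 rises to a double bond, C9-C3 drops to a single bond and C2-C1 drops to a single bond.

At the transition state the named atoms bear 0.18 e more charge, signs aside, than at the reactant end of the path.

In every 100 steps computed alike whose named atoms bear over 0.10 e more charge, signs aside, at the transition state, acetonitrile in the conductor-like model lowers the barrier in 64, raises it in 16 and leaves it about the same in 20: this step belongs to the 64 with the lower barrier; in SMD acetonitrile lowers this step's barrier.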